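The job as drawn is `FC(F)(F)[c:9]1nc[cH:7][n:4][n:3]1.CC(=O)C(C)(C)[C:6]#[CH:2]>>CC(=O)C(C)(C)[c:6]1[c:9](C(F)(F)F)nc[cH:7][cH:2]1.[N:4]#[N:3]`. C9-C6 and C7-C2 have to form, and C9-N3 and N4-C7 have to break. In the six-membered ring of the left-hand partner, C9 carries the trifluoromethyl group, and N3 and N4 are neighbours. They leave as dinitrogen. In the alkyne, C6 carries the side chain with the ketone, and C2 carries a hydrogen. The product ring is again six-membered and holds one nitrogen.

The step drawn here, read from left to right, is a Diels-Alder reaction of a triazine or pyridazine with an alkyne in which dinitrogen leaves in the same kinetic step. From the saddle point the path followed at this level leads down to the aromatic ring and dinitrogen and passes the bicyclic adduct's geometry without stopping at a minimum.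

As someone who plans syntheses, I want to know what a barrier for this step looks like from level to level. The saddle point and the minima on both sides were optimised at B3LYP-D3(BJ)/def2-SVP, and every other level here is a single point on those structures. What happens to the barrier when only the basis set is changed? What happens when the dispersion term is removed? And what happens with another functional on the same basis set?

For the energies, the level is B3LYP-D3(BJ)/def2-SVP in the gas phase, the energies are given in electronic energy and a barrier is counted from the separated molecules, unless something else is named.

Change the basis set alone, and from B3LYP-D3(BJ)/def2-SVP to B3LYP-D3(BJ)/6-31G(d)//B3LYP-D3(BJ)/def2-SVP the barrier, counted from the separated molecules, falls by 1.6 kcal/mol; both barriers are in electronic energy in the gas phase. Change the basis set and switch off the dispersion term, and from B3LYP-D3(BJ)/def2-SVP to B3LYP/6-31G(d)//B3LYP-D3(BJ)/def2-SVP the barrier, counted from the separated molecules, rises by 9.7 kcal/mol; both barriers are in electronic energy in the gas phase. Now the dispersion term by itself: at B3LYP-D3(BJ)/def2-SVP, in electronic energy, the D3(BJ) dispersion term lowers the barrier, counted from the separated molecules, by 11.2 kcal/mol. The remaining single point swaps the functional and keeps the basis set, and from B3LYP-D3(BJ)/def2-SVP to ωB97X-D/def2-SVP//B3LYP-D3(BJ)/def2-SVP the barrier, counted from the separated molecules, rises by 4.0 kcal/mol; both barriers are in electronic energy in the gas phase.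

Now the barriers themselves, in the same order. For the saddle point as optimised, the calculation has a barrier of 18.8 kcal/mol at B3LYP-D3(BJ)/def2-SVP in the gas phase, in electronic energy, above the separated molecules. The change of basis set alone brings a barrier of 17.2 kcal/mol at B3LYP-D3(BJ)/6-31G(d)//B3LYP-D3(BJ)/def2-SVP in the gas phase, in electronic energy, above the separated molecules. With the dispersion term switched off as well, the figure is a barrier of 28.5 kcal/mol at B3LYP/6-31G(d)//B3LYP-D3(BJ)/def2-SVP in the gas phase, in electronic energy, above the separated molecules. The basis set of the geometry, with the dispersion term switched off, carries a barrier of 30.0 kcal/mol at B3LYP/def2-SVP//B3LYP-D3(BJ)/def2-SVP in the gas phase, in electronic energy, above the separated molecules. The remaining single point shows a barrier of 22.8 kcal/mol at ωB97X-D/def2-SVP//B3LYP-D3(BJ)/def2-SVP in the gas phase, in electronic energy, above the separated molecules.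

What about the whole step, from the two starting molecules to the new ring and dinitrogen? The geometry's own level has a reaction energy of -98.0 kcal/mol at B3LYP-D3(BJ)/def2-SVP in the gas phase, in electronic energy, between the separate, relaxed molecules of the two sides. The change of basis set alone brings a reaction energy of -98.3 kcal/mol at B3LYP-D3(BJ)/6-31G(d)//B3LYP-D3(BJ)/def2-SVP in the gas phase, in electronic energy, between the separate, relaxed molecules of the two sides. With the dispersion term switched off as well, the figure is a reaction energy of -91.3 kcal/mol at B3LYP/6-31G(d)//B3LYP-D3(BJ)/def2-SVP in the gas phase, in electronic energy, between the separate, relaxed molecules of the two sides. The basis set of the geometry, with the dispersion term switched off, carries a reaction energy of -91.0 kcal/mol at B3LYP/def2-SVP//B3LYP-D3(BJ)/def2-SVP in the gas phase, in electronic energy, between the separate, relaxed molecules of the two sides. The remaining single point shows a reaction energy of -99.8 kcal/mol at ωB97X-D/def2-SVP//B3LYP-D3(BJ)/def2-SVP in the gas phase, in electronic energy, between the separate, relaxed molecules of the two sides.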